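Exam question: for the step `c1c(Cc2cc3c(s2)CCN(C3)C(=O)OCC)c([c:3]c(OC[CH:1]=[CH2:9])c1[C@@H]1O[C@@H]([C@H]([C@H](O)[C@H]1O)F)CO)C>>s1c(Cc2c([c:3]3c(c(c2)[C@@H]2O[C@@H]([C@H]([C@@H]([C@H]2O)O)F)CO)OC[CH:1][CH2:9]3)C)cc2CN(C(=O)OCC)CCc12`, which bonds change, what does the saddle point look like, and what is the barrier?

C9-C3 has to form, and no bond is drawn as breaking; C9-C1 becomes single. In kind, the step is a six-membered ring closure by an aryl radical on an allyl group. C3 is a ring carbon that carries no hydrogen, and its two ring neighbours bear a methyl group and the oxygen of the allyl ether. C9 is the terminal methylene carbon of the allyl group. C1 is the inner carbon of its double bond, tied through a methylene group to that oxygen. In the product, C3 is bonded to C9, and C1 carries one hydrogen and the unpaired electron.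

How long is the double bond in the reactant? For this bond, the calculation gives C9-C1 measuring 1.32 Å at the start of the path. How long are the forming bond and the double bond at the saddle point? The computed structure shows a C9-C3 length of 2.32 Å in the transition structure and a C9-C1 distance of 1.35 Å at the transition state. For the closed ring, the calculation finds C9-C3 measuring 1.51 Å at the path's end and a C9-C1 distance of 1.48 Å at the product end of the path.

For the energies, the measure is gas-phase free energy (298 K, 1 atm, low modes after Grimme), from the path's first minimum. A neural network potential named OrbMol v2 produced both energies and geometries. How high is the climb to the saddle point? This step has a barrier of 8.1 kcal/mol. Where does the step come to rest in energy? Its balance comes to a -35.5 kcal/mol reaction energy from the first minimum to the last. The path was traced from one initial conformer. The potential imitates ωB97M-V with def2-TZVPD.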